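I start with the drawing: `CC(=O)OC[C:1](COC/[CH:3]=[CH:2]/[CH:9]=[CH2:4])=[CH2:5]>>CC(=O)OC[C@:1]12COC[C@@H:3]1[CH:2]=[CH:9][CH2:4][CH2:5]2`. I read the groups on the reacting atoms. C1 is a fully substituted alkene carbon. It carries a methylene with the ester group on it, and a second methylene that leads to the ether oxygen. C5 is a bare methylene end, joined to C1 by the double bond. C3 is one end of the diene. It carries one hydrogen and the tether. C4 is the other end of the diene, again a bare methylene end. C2 and C9 sit between them, with one hydrogen each.

The tether from C1 to C3 holds three atoms: a methylene, the oxygen, a methylene. The ester group stands outside the drawn bond changes.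

Now the bonds. C4-C5 forms. C3-C1 forms. That makes two new sigma bonds. C2-C3 drops to a single bond. C4-C9 drops to a single bond. C5-C1 drops to a single bond. C9-C2 rises to a double bond. C1 ends with four carbon neighbours.

The drawn product has two rings sharing one bond. One is six-membered, all carbon, and keeps one double bond. The other is five-membered and has the ether oxygen in it.

The step drawn here, read from left to right, is an intramolecular Diels-Alder reaction.

I fix my terms. Energies are given in electronic energy at B3LYP-D3(BJ)/def2-SVP in the gas phase, unless something else is named, and a barrier is counted from the minimum at the reactant end of the path. The bond orders are of Wiberg's kind, in the IAO basis.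

The atoms to watch are C4, C5, C3 and C1. In the calculation, at 25% of the stretch of the path in which the bonds change the electronic energy at B3LYP-D3(BJ)/def2-SVP in the gas phase is 13.3 kcal/mol above the minimum at the reactant end of the path, with C4-C5 at 2.55 Å (bond order 0.13), C3-C1 at 2.43 Å (0.12).

Where does the transition state lie? The transition state lies at 47% of the stretch of the path in which the bonds change. Judged by how far the bond changes have come, the transition state is early.

How high is that saddle point? The calculation finds a barrier of 17.5 kcal/mol in electronic energy above the minimum at the reactant end of the path at B3LYP-D3(BJ)/def2-SVP in the gas phase. Beside it stands a barrier of 21.8 kcal/mol in electronic energy above the minimum at the reactant end of the path at ωB97M-V/def2-TZVP//B3LYP-D3(BJ)/def2-SVP in the gas phase.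

The path runs in one stage.

Now I look at C4-C5 and C3-C1 once more. At 99% of the stretch of the path in which the bonds change the electronic energy at B3LYP-D3(BJ)/def2-SVP in the gas phase is 21.7 kcal/mol below the minimum at the reactant end of the path, with C4-C5 at 1.65 Å (bond order 0.96), C3-C1 at 1.68 Å (0.89). The point at 99% of that stretch is not the path's end: its energy stands 13.6 kcal/mol above the minimum at the product end of the path. The step as a whole has a reaction energy in electronic energy between the minima at the two ends of the path at B3LYP-D3(BJ)/def2-SVP in the gas phase that comes to -35.3 kcal/mol.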